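In `C/[N:5]=[CH:9]/[CH:2]=[C:8](/Cl)[CH3:7]>>C[NH:5]/[CH:9]=[CH:2]\[C:8](Cl)=[CH2:7]`, the bond H7-N5 has to be made and the bond H7-C7 has to be broken. As drawn, from left to right, this step is a [1,5] sigmatropic shift of hydrogen from a methyl group, cis to the imine carbon and facing the lone pair of nitrogen, to the nitrogen of a 1-azadiene, giving a dienamine. In the reactant `C/[N:5]=[CH:9]/[CH:2]=[C:8](\[CH3:7])Cl` the open chain runs N5, C9, C2, C8, C7. N5 carries a methyl group and is double-bonded to C9; C9 and C2 each carry one hydrogen; C8 carries a chlorine, is double-bonded to C2 and is bonded to C7, the methyl carbon that holds H7. In the same step C9-N5 drops to a single bond, C2-C9 rises to a double bond, C8-C2 drops to a single bond and C7-C8 rises to a double bond. The product `[CH2:7]=[C:8](Cl)/[CH:2]=[CH:9]\[NH:5]C` has N5 bearing the former H7, and C7 is now a methylene end. The geometries come from B3LYP-D3(BJ)/def2-SVP; the barriers, electronic energies in the gas phase, count from the reactant at its lowest located minimum. This step's barrier reads 25.1 kcal/mol at B3LYP-D3(BJ)/def2-SVP and 28.5 kcal/mol at ωB97M-V/def2-TZVP, a move by +3.4 kcal/mol. In its class the 193 steps computed alike have a median move of +4.1 kcal/mol; the middle eight tenths reach from +3.4 kcal/mol to +4.7 kcal/mol: this step lies at the lower edge of that span. What carries over to a next step computed alike is the barrier at B3LYP-D3(BJ)/def2-SVP plus the class's median, with an allowance of 0.7 kcal/mol, as an estimate of the barrier at ωB97M-V/def2-TZVP: in eight of ten cases or more a counted step stayed within the allowance. With no median added, this step's two barriers, 25.1 kcal/mol and 28.5 kcal/mol, are 3.4 kcal/mol apart; once the median is added the distance is 0.7 kcal/mol (the sum: 29.2 kcal/mol): within the allowance. This step is one of the 193 steps counted.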